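On seeing the structures, the forecaster pictured the step as a shift of the acetyl group from one ring carbon to another. The reactant `C[C:4](=O)[CH:2]1C[C:1](C)=[N:5][O:7]1` is a five-membered ring. In it the carbon C2 is bonded to the ring oxygen O7 and carries the acetyl group through the carbonyl carbon C4. The carbon C1 bears a methyl group and is drawn with a double bond to the nitrogen N5. One methylene group separates C2 from C1. In the product `C[C:4](=O)[C@@:1]1(C)C[CH-:2][O+:7]=[N:5]1` the acetyl group sits on C1, C2 is drawn with a negative formal charge, and O7 is drawn with a positive one. In this step C2-C4 breaks and C4-C1 forms.

The forecaster reasoned that the migrating carbonyl carbon would have to pass over the methylene bridge. It pictured a saddle point in which this carbon would be partly bonded to both ring carbons at once. The forecaster judged a carbon next to the ring oxygen to be a poor place for negative charge. It reasoned that the gas phase would offer nothing to stabilise separated charges, so the product should lie high above the neutral ring. The forecaster thought that the carbonyl group could take up some negative charge on the way, but it expected this help to fall short of the cost. The forecaster argued that so costly a step should have a transition state that looks like the product. The breaking bond was expected to be long already at that point. The forming bond was expected to be developed, yet still longer than an ordinary single bond between carbons, and it should be the shorter of the two. From the bridging geometry and the charge separation the forecaster concluded that the barrier should be out of thermal reach.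

The geometry of the migrating carbon comes first. Before the shift, the optimised structure has C2-C4 at 1.54 Å at the reactant end of the path. At the saddle point the calculation places C2-C4 at 2.32 Å at the transition state. For this breaking bond, the forecast of 2.15 Å for C2-C4 was 0.17 Å too short. The new contact is the next distance to ask about, and the same structure has C4-C1 at 1.91 Å. The forecast of 2.00 Å for C4-C1 was 0.09 Å too long, which counts as a hit. Once the migration is complete, the bond settles with C4-C1 at 1.56 Å at the product end of the path.

Lengths alone leave open how far the bonding has changed. For that question, the charges are IAO charges and the bond orders are of Wiberg's kind, in the IAO basis, at B3LYP-D3(BJ)/def2-SVP. The saddle point carries a C4-C1 bond order of 0.52 at the transition state and a C2-C4 bond order of 0.29. Counted as progress, on average the two forming and breaking bonds stand at 64% of their change in bond order. The two ring bonds next to the migration termini respond as well, with a C2-O7 bond order of 1.17 and a C1-N5 bond order of 1.28. As to where the saddle point lies on the way from ring to product, the blind forecast that the transition state would be late holds: the saddle point is late.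

What remains is the height of the climb. As a convention for the energies, barriers are counted from the minimum at the reactant end of the path; unless something else is named they are given in electronic energy, in the gas phase, at M06-2X/def2-TZVP//B3LYP-D3(BJ)/def2-SVP. The product end of the path comes out with a 51.3 kcal/mol reaction energy in electronic energy between the minima at the two ends of the path at M06-2X/def2-TZVP//B3LYP-D3(BJ)/def2-SVP in the gas phase. For the shift of the acetyl group itself, the calculation finds a barrier of 66.5 kcal/mol in electronic energy above the minimum at the reactant end of the path at M06-2X/def2-TZVP//B3LYP-D3(BJ)/def2-SVP in the gas phase. Set against this number, the blind forecast of 65.0 kcal/mol for the barrier in electronic energy above the minimum at the reactant end of the path at M06-2X/def2-TZVP//B3LYP-D3(BJ)/def2-SVP in the gas phase was 1.5 kcal/mol too low, which counts as a hit.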